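Student: Two calculations on one step of tert-butanol with formamide: how far apart do the barriers lie, and what do I allow for on a next step of its class?

Tutor: Start with the groups at the reacting atoms. In tert-butanol, `C[C:5](C)(C)[OH:1]`, the hydroxy oxygen O1 sits on C5, and C5 carries three methyl groups. In formamide, `N[CH:8]=[O:6]`, C8 carries an amino group and a hydrogen as well as its double bond to O6. The whole reaction is drawn as `C[C:5](C)(C)[OH:1].N[CH:8]=[O:6]>>C[C:5](C)(C)[O:6][CH:8](N)[OH:1]`. The steps of one class all share one pattern of changing bonds between the same elements; in this step two carbon-oxygen bonds form, a carbon-oxygen bond breaks and a carbon-oxygen double bond becomes a single bond; the members are steps that start from two molecules, taken from a public data set and computed anew. Membership goes by the changing bonds and by which of them share an atom, not by what else the molecules bear; the largest member has 10 non-hydrogen atoms.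

Now put the labels on those changes. The alcohol oxygen O1 forms a new bond to the carbonyl carbon C8, and C8-O6 drops to a single bond. In the same step C5-O1 breaks and C5-O6 forms, which passes the tert-butyl carbon C5 from one oxygen to the other. At the saddle point the reacting atoms C5, O1, C8 and O6 form a ring of four atoms. In the product, `C[C:5](C)(C)[O:6][CH:8](N)[OH:1]`, C8 is a saturated carbon bearing O1, O6, the amino group and a hydrogen; O1 is now a hydroxy group on C8, and O6 links C8 to C5.

Both barriers are electronic energies in the gas phase, counted from the separated molecules, on geometries from B3LYP-D3(BJ)/def2-SVP. This step's barrier reads 76.9 kcal/mol at M06-2X/def2-TZVP and 74.3 kcal/mol at ωB97M-V/def2-TZVP, a move by -2.6 kcal/mol. Of its class 102 steps are computed alike: for them that move has a median of -2.1 kcal/mol, and eight of ten lie between -3.4 kcal/mol and -1.1 kcal/mol: this step lies inside that span. Take the barrier at M06-2X/def2-TZVP of a next step computed alike and add the median of its class; the barrier at ωB97M-V/def2-TZVP should lie within 1.3 kcal/mol of that: it held in eight of ten or more of these steps. If nothing is added, this step's barrier at M06-2X/def2-TZVP is 2.6 kcal/mol off the one at ωB97M-V/def2-TZVP; once the median is added the distance is 0.5 kcal/mol (the sum: 74.8 kcal/mol): within the allowance. This step is one of the 102 steps counted.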